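How does this step run, how high is its barrier, and what margin do I keep on a further step of the same sort?

Begin with the groups on the reacting atoms, as drawn: `N[C:8](N)=[CH2:4].C=[C:5](C)[NH2:2]>>C=[C:5](C)[CH2:4][C:8](N)(N)[NH2:2]`. In this step, as in every member of its class, a carbon-carbon bond forms, a carbon-nitrogen bond forms, a carbon-nitrogen bond breaks and a carbon-carbon double bond becomes a single bond; the members are steps that start from two molecules, all from a public data set and recomputed here. For the class it counts which bonds change and which of them share an atom, nothing else in the molecules; no member has more than 10 non-hydrogen atoms.

The left molecule is an alkene whose methylene end is C4; its other carbon, C8, carries two amino groups and no hydrogen. The right molecule is also an alkene: its inner carbon, C5, carries the amino nitrogen N2, a methyl group and no hydrogen, and its double bond joins it to a methylene end that bears no label. Four bonds change among these four atoms. C5-C4 forms, and C8-C4 drops to a single bond. C5-N2 breaks, and N2-C8 forms. At the saddle point C5, C4, C8 and N2 form a ring of four atoms. In the product C8 bears three amino groups, N2 among them, and C4, and C4 is a methylene link between C8 and C5. C5 bears C4 in the place of N2.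

The two barriers told here count from the separated molecules; in this class two molecules meet at the saddle point; all at B3LYP-D3(BJ)/def2-SVP in the gas phase, the geometries and harmonic frequencies too. Vibrations keep half a quantum each even at absolute zero: the zero-point energy; its change on the way to the saddle point goes into the barrier. This step's barrier goes from 56.7 kcal/mol in electronic energy to 56.5 kcal/mol with zero-point energy: by -0.2 kcal/mol. Counted over 210 of the class's steps, the correction has a median of +1.1 kcal/mol; the middle four fifths reach from +0.3 kcal/mol to +1.9 kcal/mol; the step told here lies under that range. On a further step of the class add 1.1 kcal/mol to the electronic barrier and keep a margin of 0.8 kcal/mol: that held in at least four of five counted steps. The rule's answer for this step is 57.8 kcal/mol, the calculated barrier 56.5 kcal/mol; they part by 1.3 kcal/mol: outside the margin.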